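`C1CC[C:5]([CH3:9])([N+:4](=[O:6])[O-:3])C1`

Grant the drawing what it shows and nothing more. The ring of the reactant holds five carbons. C5 is a ring atom, and two groups sit on it: the methyl carbon C9 and the nitro group, bound through N4. On N4 stand O3 and O6; N4 carries the formal positive charge and O3 the formal negative one. H9 is one of the three hydrogens on C9. O3 sits on N4, so H9 and O3 stand on two different groups of the same carbon, C5. The step as drawn runs `C1CC[C:5]([CH3:9])([N+:4](=[O:6])[O-:3])C1>>C1CC[C:5](=[CH2:9])C1.[N:4](=[O:6])[OH:3]`.

The step drawn here, read from left to right, is a five-centre loss of nitrous acid from a nitroalkane.

What must change can be read off the two sides. H9-O3 forms, H9-C9 breaks, C5-N4 breaks, and C9-C5 rises to a double bond. O6 stays on N4 on both sides. A sketch carries no clock and no energy scale. Two conventions come in now. By bond order is meant the Wiberg bond order in the IAO basis. Barriers are counted from the minimum at the reactant end of the path; unless something else is named they are given in electronic energy, in the gas phase, at B3LYP-D3(BJ)/def2-SVP.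

Take H9 and O3. How far apart are they near the start of the stretch in which the bonds change, and what do H9-C9 and C5-N4 measure there? 4% into the stretch of the path in which the bonds change, the electronic energy at B3LYP-D3(BJ)/def2-SVP in the gas phase stands at 10.3 kcal/mol above the minimum at the reactant end of the path; H9-O3 is 2.07 Å long (bond order 0.02), H9-C9 is 1.10 Å long (0.93), C5-N4 is 1.70 Å long (0.74).

Now the summit. How high does the path reach? The calculation finds a barrier in electronic energy above the minimum at the reactant end of the path at B3LYP-D3(BJ)/def2-SVP in the gas phase that comes to 41.7 kcal/mol. Beside it stands a barrier in electronic energy above the minimum at the reactant end of the path at ωB97M-V/def2-TZVP//B3LYP-D3(BJ)/def2-SVP in the gas phase that comes to 44.7 kcal/mol.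

Where does the transition state lie? The transition state lies at 81% of the stretch of the path in which the bonds change. Judged by how far the bond changes have come, the transition state is late.

H9 is the atom to watch. So what do H9-O3, H9-C9 and C5-N4 measure at that point? 81% into the stretch of the path in which the bonds change, the electronic energy at B3LYP-D3(BJ)/def2-SVP in the gas phase stands at 41.7 kcal/mol above the minimum at the reactant end of the path; H9-O3 is 1.30 Å long (bond order 0.38), H9-C9 is 1.33 Å long (0.46), C5-N4 is 2.38 Å long (0.16). The point at 81% of that stretch is not the path's end: its energy stands 21.6 kcal/mol above the minimum at the product end of the path. The step comes with a reaction energy in electronic energy between the minima at the two ends of the path at B3LYP-D3(BJ)/def2-SVP in the gas phase that comes to 20.1 kcal/mol.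

Which has come further at the transition state, C5-N4 or H9-C9? At the transition state, C5-N4 is further along than H9-C9. And C5-N4 against H9-O3? At the transition state, H9-O3 is less advanced than C5-N4.

How far along the stretch does C5-N4 reach the middle of its change? C5-N4 reaches half of its change at 54% of the stretch of the path in which the bonds change.

What of the two bonds at H9: do H9-C9 and H9-O3 change together, or one after the other? Along the path H9-C9 and H9-O3 change together.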